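Notes to self, starting from the drawing: `C[C:2]#[N+:9][N-:10][C:6](c1ccc([N+](=O)[O-])cc1)=[C:4](C)[CH3:3]>>C/[CH:2]=[N:9]/[N:10]=[C:6](/c1ccc([N+](=O)[O-])cc1)[C:4](C)=[CH2:3]`. The nitrile carbon C2 carries a methyl group and is triple-bonded to N9, which bears the formal positive charge. Its neighbour N10 bears the formal negative charge and is bonded to C6. C6 carries a para-nitrophenyl group and is double-bonded to C4. C4 bears two methyl groups, and one of them is C3, the carbon that holds H3. The step drawn here, read from left to right, is a [1,6] shift of hydrogen from a methyl group, cis to the dipole on the far carbon of the vinyl group, to the nitrile carbon of an N-vinyl nitrile imine, giving an azine. This shift is one of two rival steps of this nitrile imine, and this calculation does not show it to beat the other, ring closure to a 4H-pyrazole.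

C2 and C3 stand at the two ends of an open chain of six atoms: C2, N9, N10, C6, C4, C3. H3 passes from one end to the other: the H3-C3 bond breaks and the H3-C2 bond forms. At the C3 end, C3-C4 rises to a double bond, and C3 is left as a methylene end. C4-C6 drops to a single bond, and C6-N10 rises to a double bond. In the product, C6 bears the para-nitrophenyl group and an isopropenyl group. N9-C2, drawn triple in the reactant, is drawn double in the product, where C2 carries the former H3 and its methyl group. N9 and N10 carry no formal charge in the azine.

Barriers are heights above the reactant at its lowest located minimum; the barriers told here are electronic energies, all at B3LYP-D3(BJ)/def2-SVP; a solvent model enters by single points alone, on the geometries optimised in the gas phase. In the gas phase this step's barrier is 22.1 kcal/mol; in a conductor-like polarizable continuum model of acetonitrile it is 21.0 kcal/mol, and the shift is -1.1 kcal/mol. In the class as counted, 99 steps, a median shift of -0.7 kcal/mol is found, and a span of -1.1 kcal/mol to -0.3 kcal/mol for eight of ten; this step is one of the counted; it lies at the lower edge of that span. Turning to a further step of this class, the estimate of the barrier in the conductor-like model of acetonitrile is the value in the gas phase less 0.7 kcal/mol, plus or minus 0.4 kcal/mol, the farthest that the span runs from its median; no error of a continuum model is in that margin, only the spread of the shift; more than half of the median shift is margin here (0.4 kcal/mol of 0.7 kcal/mol): the direction carries to a further step, the size much less so. Taking this step as the case, 22.1 kcal/mol less 0.7 kcal/mol is 21.4 kcal/mol, beside 21.0 kcal/mol computed in the conductor-like model of acetonitrile, and that leaves 0.4 kcal/mol, inside the margin; had nothing been taken off, 1.1 kcal/mol would lie between the two.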